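The part that moves is the single bond joining one aromatic ring to another, and your one-line question about these three drawings was this: how do the barriers rank? In each the step is the passage of two linked aromatic rings through a common plane. Each rotation has four flanking atoms, two on each ring, and those are the atoms to read first, before any energy comes in. Both geometries and energies are those of OrbMol v2 (a neural network potential).

Start with molecule A, `N#CN1CCC[C@H]1C(=O)n1c[cH:4][c:6]2c1cc[cH:1][c:2]2-[c:7]1[c:5](C(F)(F)F)[nH]n[cH:8]1`, where C2 sits on the six-membered ring of an indole and C7 sits on a pyrazole. The indole nitrogen carries a carbonyl group, and that carbonyl leads on to a pyrrolidine with a cyano group on its nitrogen. Next to the axis of molecule A, C1 bears a hydrogen, C6 belongs to a fused ring, C8 bears a hydrogen and C5 bears a trifluoromethyl group. In the flat form of molecule A C6 lines up with C8, and C1 with C5. The twist about C2-C7 of molecule A moves from about 50° through 0° in the transition state to about 50°. At the saddle point, where C6 of molecule A meets C8, H4···H8 is down to 1.85 Å.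

Next comes molecule B, `O=C1C(c2cc(Cl)cc(Cl)c2)=C(O)O/C1=C\c1c[c:10]([CH3:16])[c:15](-[c:13]2[c:9](C(F)(F)F)ccc[cH:11]2)[cH:12]c1`, in which C15-C13 links two benzene rings. Across the C15 ring from that bond, a one-carbon bridge leads to a five-membered ring holding an oxygen, and that ring carries a dichlorophenyl group. Next to the axis of molecule B, C12 bears a hydrogen, C10 bears a methyl group, C11 bears a hydrogen and C9 bears a trifluoromethyl group. In the flat form of molecule B C10 lines up with C11, and C12 with C9. Before the turn the angle between the two ring planes of molecule B is about 80°, at the saddle point 1°, after the turn about 85°. Where C10 of molecule B passes C11, H16···H11 closes to 1.86 Å at the saddle point.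

Last is molecule C, `CCS(=O)(=O)Nc1c[cH:22][c:18](-[c:20]2[n:17]([CH3:24])c(C#N)c[cH:21]2)[c:23](C(F)(F)F)c1`, where C20-C18 links a pyrrole to a benzene ring. The pyrrole has a cyano group on its other carbon beside N17, and the benzene ring has an ethylsulfonylamino group across from C18. Around C20-C18 of molecule C, N17 bears a methyl group, C21 bears a hydrogen, C23 bears a trifluoromethyl group and C22 bears a hydrogen. At the transition state N17 of molecule C faces C22 and C21 faces C23. The twist of one ring against the other of molecule C reads 0° at the saddle point, against about 85° before the turn and about 80° after the turn. Where N17 of molecule C passes C22, H24···H22 closes to 1.95 Å at the transition state.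

Now for the energies. The scale is gas-phase electronic energy, from the first minimum. The profiles give a saddle point 4.9 kcal/mol above the start for molecule A and a climb of 12.4 kcal/mol to the saddle point for molecule C. The remaining profile gives a climb of 21.6 kcal/mol to the saddle point for molecule B. Each barrier comes from one starting conformer only. Start and end are drawn alike, and the turn carries each molecule from one to the other. The end minus the start of molecule A is 0.0 kcal/mol, too little to call one the lower. End minus start of molecule B is 0.0 kcal/mol, too little to call one the lower. End minus start of molecule C is 0.2 kcal/mol, too little to call one the lower. From the lowest barrier to the highest the order is molecule A, molecule C, molecule B.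

Look again at the far ends of the drawings, at the carbonyl on the indole nitrogen, the dichlorophenyl ring and the ethylsulfonylamino group. The molecules differ in more than the groups next to the axis. A second reminder concerns the path across the top. One transition state was found in each molecule, and more may exist. A last word concerns where the energies come from. The potential imitates ωB97M-V with def2-TZVPD.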